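`COc1cccc([S@:3]([CH2:6][CH:1]=[CH2:7])=[O:4])c1`

Five atoms carry this reaction: S3, O4, C7, C1 and C6, and the bonds change in the ring that they make. The step as drawn, with those atoms labelled: `COc1cccc([S@:3]([CH2:6][CH:1]=[CH2:7])=[O:4])c1>>COc1cccc([S:3][O:4][CH2:7][CH:1]=[CH2:6])c1`

The step drawn here, read from left to right, is a [2,3]-sigmatropic rearrangement of an allylic sulfoxide or selenoxide (the Mislow-Evans type).

Start on the left. S3 carries three groups: O4, the aromatic ring with its methoxy group meta to sulfur, and the allyl chain through C6. Along that chain C6 is the methylene carbon, C1 the middle carbon and C7 the terminal alkene carbon. On the right, S3 keeps the aromatic ring and O4, O4 is joined to C7, and C6 is the terminal alkene carbon. So the chain has changed ends: sulfur holds it by C6 on the left, oxygen holds it by C7 on the right. S3 is drawn with a defined configuration on the left, and on the right that stereocentre is gone.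

The ring's links in the sulfoxide are S3-O4, C6-S3, C1-C6 and C7-C1; C7-O4 is the link that has to be made. C7-O4 forms and C6-S3 breaks. In the same step S3-O4 drops to a single bond, C7-C1 drops to a single bond and C1-C6 rises to a double bond. The aromatic ring and the methoxy group stand outside the ring of reacting atoms. The drawing stops there; the rest needs numbers.

What follows is electronic energy at B3LYP-D3(BJ)/def2-SVP in the gas phase wherever nothing else is named, with each barrier counted from the minimum at the reactant end of the path. The charges are IAO charges and the bond orders are of Wiberg's kind, in the IAO basis.

The atoms to look at are C7 and O4, and then C6 and S3. At 2% of the stretch of the path in which the bonds change the electronic energy at B3LYP-D3(BJ)/def2-SVP in the gas phase is 2.9 kcal/mol above the minimum at the reactant end of the path, with C7-O4 at 2.66 Å (bond order 0.06), C6-S3 at 1.97 Å (0.73).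

How high is the climb to the top of the path? The calculation gives an 11.6 kcal/mol barrier in electronic energy above the minimum at the reactant end of the path at B3LYP-D3(BJ)/def2-SVP in the gas phase. Beside it stands a 23.9 kcal/mol barrier in electronic energy above the minimum at the reactant end of the path at ωB97M-V/def2-TZVP//B3LYP-D3(BJ)/def2-SVP in the gas phase. The path has a single stage.

Where on that path does the transition state lie? The transition state comes at 52% of the stretch of the path in which the bonds change. Judged by how far the bond changes have come at the transition state, 47% on average (under 40% early, over 60% late), the transition state is central; the per cent of the stretch says where it lies on the way, which is another measure.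

Do C7-O4 and C6-S3 change together, or one after the other? Along the path C7-O4 lags behind C6-S3. In the computed path, C6-S3 reaches half of its change at 44% of the stretch of the path in which the bonds change, and C7-O4 reaches half of its change at 63% of that stretch.

Look again at C7 and O4, and at C6 and S3. At 100% of the stretch of the path in which the bonds change the electronic energy at B3LYP-D3(BJ)/def2-SVP in the gas phase is 2.2 kcal/mol below the minimum at the reactant end of the path, with C7-O4 at 1.48 Å (bond order 0.88), C6-S3 at 2.88 Å (0.04).

The point at 100% of that stretch is not the path's end: its energy stands 7.3 kcal/mol above the minimum at the product end of the path. For the step as a whole there is a -9.5 kcal/mol reaction energy in electronic energy between the minima at the two ends of the path at B3LYP-D3(BJ)/def2-SVP in the gas phase. A basis as small as def2-SVP describes oxidised sulfur poorly. This step's reaction energy is better taken from ωB97M-V/def2-TZVP, which on the same geometries gives +0.2 kcal/mol. In solution an allylic sulfoxide is as a rule more stable than its sulfenate, so that rearrangement usually runs slightly uphill.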